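Look at the two molecules on the board: the diene `C/[CH:7]=[CH:8]/[CH:6]=[CH2:9]` and its partner, the alkene `CNC(=O)[CH:5]=[CH2:1]`. In the diene, C9 is the methylene end and C7 is the end that carries the methyl group; in the alkene, C5 carries the amide group and C1 is the methylene end. What can these two do? They can close a ring of six atoms, and there are two ways to pair the ends. Pair C9 with C5 and C7 with C1, and you are on a meta path, as in `C/[CH:7]=[CH:8]/[CH:6]=[CH2:9].CNC(=O)[CH:5]=[CH2:1]>>CNC(=O)[C@@H:5]1[CH2:9][CH:6]=[CH:8][C@@H:7](C)[CH2:1]1`. Pair C9 with C1 and C7 with C5, and you are on an ortho path, as in `C/[CH:7]=[CH:8]/[CH:6]=[CH2:9].CNC(=O)[CH:5]=[CH2:1]>>CNC(=O)[C@@H:5]1[C@@H:7](C)[CH:8]=[CH:6][CH2:9][CH2:1]1`.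

Whichever pairing you take, the other bond changes are shared: C6-C8 rises to a double bond, while C9-C6, C8-C7 and C5-C1 each drop to a single bond. Each pairing then splits again by name, exo or endo, and that gives you four paths with four products. The meta pairing leads to `CNC(=O)[C@@H:5]1[CH2:9][CH:6]=[CH:8][C@@H:7](C)[CH2:1]1` on the exo path and to `CNC(=O)[C@H:5]1[CH2:9][CH:6]=[CH:8][C@@H:7](C)[CH2:1]1` on the endo path. The ortho pairing leads to `CNC(=O)[C@H:5]1[CH2:1][CH2:9][CH:6]=[CH:8][C@@H:7]1C` on the exo path and to `CNC(=O)[C@@H:5]1[CH2:1][CH2:9][CH:6]=[CH:8][C@@H:7]1C` on the endo path. Within each pairing, the two products differ in the configuration at C5. At every transition state the reacting atoms form a ring of six atoms, and the amide carbonyl group is s-cis to the reacting C5-C1 double bond.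

Three questions are open. What lengths do the new bonds have at each transition state? How high is each barrier? Can the calculation single out one of the four paths?

Take the exo meta path. What do C9-C5 and C7-C1 look like at the saddle point? The optimised structure has lengths of 2.36 Å for C9-C5 and 2.14 Å for C7-C1 at the transition state of the exo meta path. Now for heights, and you need the convention: what follows is electronic energy at ωB97M-V/def2-TZVP on geometries from B3LYP-D3(BJ)/def2-SVP in the gas phase wherever nothing else is named, with each barrier counted from the separated molecules. With that settled, this path has a 17.7 kcal/mol barrier in electronic energy above the separated molecules at ωB97M-V/def2-TZVP//B3LYP-D3(BJ)/def2-SVP in the gas phase on the exo meta path.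

Switch the pairing and keep the name exo. The new bonds are now C9-C1 and C7-C5, and the computed structure has lengths of 2.06 Å for C9-C1 and 2.49 Å for C7-C5 at the transition state of the exo ortho path. This path comes to a 17.0 kcal/mol barrier in electronic energy above the separated molecules at ωB97M-V/def2-TZVP//B3LYP-D3(BJ)/def2-SVP in the gas phase on the exo ortho path.

Keep the ortho pairing and switch the name to endo. That saddle point shows lengths of 2.10 Å for C9-C1 and 2.45 Å for C7-C5 at the transition state of the endo ortho path. The path has a 17.6 kcal/mol barrier in electronic energy above the separated molecules at ωB97M-V/def2-TZVP//B3LYP-D3(BJ)/def2-SVP in the gas phase on the endo ortho path.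

That leaves the meta pairing under the name endo, with C9-C5 and C7-C1 once again. Its saddle point has lengths of 2.35 Å for C9-C5 and 2.15 Å for C7-C1 at the transition state of the endo meta path. The path shows an 18.4 kcal/mol barrier in electronic energy above the separated molecules at ωB97M-V/def2-TZVP//B3LYP-D3(BJ)/def2-SVP in the gas phase on the endo meta path.

Now you have all four barriers in front of you. Can one be singled out? Start with the two ortho paths: the barrier in electronic energy above the separated molecules at ωB97M-V/def2-TZVP//B3LYP-D3(BJ)/def2-SVP in the gas phase of the exo ortho path and that of the endo ortho path lie 0.6 kcal/mol apart, which counts as about the same. The exo ortho path and the endo ortho path lie too close to name a winner. And the meta pair? The barrier in electronic energy above the separated molecules at ωB97M-V/def2-TZVP//B3LYP-D3(BJ)/def2-SVP in the gas phase on the endo meta path, 18.4 kcal/mol, and that on the exo meta path, 17.7 kcal/mol, are about the same. Across the two pairings, the barrier in electronic energy above the separated molecules at ωB97M-V/def2-TZVP//B3LYP-D3(BJ)/def2-SVP in the gas phase on the exo meta path, 17.7 kcal/mol, and that on the endo ortho path, 17.6 kcal/mol, are about the same. Over all four paths, the calculation has a range of 1.4 kcal/mol between the lowest and the highest value of the barrier in electronic energy above the separated molecules at ωB97M-V/def2-TZVP//B3LYP-D3(BJ)/def2-SVP in the gas phase in the series.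

Next, the transition states themselves. For what comes now, by bond order is meant the Wiberg bond order in the IAO basis, by charge the IAO charge, at B3LYP-D3(BJ)/def2-SVP. Where do these structures stand along the path? The transition state is early in all four paths.

What do the charges on the two diene ends look like? Take the two exo paths, one for each pairing. One has -0.25 e on C9 at the transition state of the exo ortho path and -0.09 e on C7. The other has -0.26 e on C9 at the transition state of the exo meta path and -0.08 e on C7.

Finally, set the two new bonds of each transition state against each other. In the meta pairing, C7-C1 at the transition state of the exo meta path, 2.14 Å, is shorter than C9-C5, 2.36 Å, and C9-C5 at the transition state of the endo meta path, 2.35 Å, is longer than C7-C1, 2.15 Å. In the ortho pairing, C9-C1 at the transition state of the endo ortho path, 2.10 Å, is shorter than C7-C5, 2.45 Å, and C7-C5 at the transition state of the exo ortho path, 2.49 Å, is longer than C9-C1, 2.06 Å. How do the two new bonds stand in progress on the exo ortho path? At the transition state of the exo ortho path, C9-C1 is further along than C7-C5.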